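Bonds to make and break in `c12C(C)(C)C[C@](C)(c1c(n(c2[CH:1]=[O:11])-c1ccccc1)C)C(=O)N.C1C[C@@H]([C:8](=O)[OH:4])[N:2]([C:9]2CCOC[CH:10]=2)C1>>c1cc(-n2c([C@@H:1]([OH:11])[C@@H:10]3COCC/[C:9]3=[N+:2]3/CCC[C@H]3[C:8](=O)[O-:4])c3c([C@@](C)(CC3(C)C)C(=O)N)c2C)ccc1`: C1-C10 and O11-H4 form, H4-O4 breaks. The drawing shows an addition of a proline enamine to an aldehyde.

Reading the partners off the drawing. The substrate carries the aldehyde: C1 is double-bonded to O11 and hangs on a carbon of a five-membered ring, right next to the ring nitrogen, which bears a phenyl group. The other ring carbon beside that nitrogen has a methyl group. The pyranone proline enamine has its carbon-carbon double bond, C9-C10, inside a six-membered ring that also holds one oxygen. C10 bears one hydrogen; C9 bears N2, the nitrogen of the five-membered proline ring. The carboxylic acid group sits on the ring carbon next to N2, with C8 as its carbon and O4 and H4 as its hydroxyl.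

In the product, C1 is bonded to C10 and bears a hydroxyl group made of O11 and the former H4. C9-C10 becomes a single bond, N2-C9 becomes a double bond, and C1-O11 becomes a single bond. The product is drawn with a formal plus on N2 and a formal minus on O4, so one molecule holds both charges.

Convention to remember: the Wiberg bond orders are those of GFN2-xTB.

Open questions for the saddle point: how long is C1-C10 there? Does H4 sit nearer O4 or O11? How far have the other bonds changed? How high is the barrier, and where does the step come out?

Carbon-carbon contact: the saddle point has a C1-C10 separation of 1.88 Å in the transition structure, against a C1-C10 distance of 1.60 Å at the product end of the path.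

Now H4. The reactant side has H4-O4 measuring 0.98 Å at the path's start. And between the two oxygens? H4-O4 in the transition structure, 1.04 Å, is shorter than O11-H4, 1.45 Å. In the product, the calculation shows O11-H4 at 0.99 Å at the product end of the path.

Bond orders give the same picture in another measure. For the three bonds that form or break, the saddle point shows a C1-C10 bond order of 0.50 at the transition state, an O11-H4 bond order of 0.16 and an H4-O4 bond order of 0.66.

What of the bonds that only change in order? Around C9, the optimised structure shows a C9-C10 bond order of 1.27 and an N2-C9 bond order of 1.42. The two carbon-oxygen bonds come out with a C1-O11 bond order of 1.33 and an O4-C8 bond order of 1.26.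

Last question, the height.

Structures and energies come from a neural network potential named OrbMol v2.

For reading the energies: gas-phase free energy (Grimme's treatment of low modes, at 298 K and 1 atm) is meant, counted from the complex of both partners, unless said otherwise.

This step carries a 24.7 kcal/mol barrier. Where it comes out: the computation finds a reaction energy of 16.6 kcal/mol from start to end of the path. The path started from a single initial conformer. The potential stands in for ωB97M-V in def2-TZVPD. To match DFT on similar steps, the energy of the saddle point was lowered by three tenths of a kcal/mol.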